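`O[CH:4]=[CH2:5].C[CH2:6][C:7](=O)O`

The hydroxyl group of the enol `[CH2:5]=[CH:4]O` sits on C4, next to the methylene end C5, and the carboxyl carbon C7 of the acid `C[CH2:6][C:7](=O)O` is joined to the methylene carbon C6, which also carries a methyl group. The step as drawn is `O[CH:4]=[CH2:5].C[CH2:6][C:7](=O)O>>C[CH2:6][CH2:5][CH:4](O)[C:7](=O)O`. C7 bears the carbonyl oxygen and the acid's hydroxyl group on both sides of the arrow. In the product C4 still bears its hydroxyl group and now stands between C5 and C7. C6-C7 breaks, C6-C5 and C7-C4 form, and C4-C5 drops to a single bond. The acid's two fragments end up joined through the two carbons of the enol. The reacting atoms C4, C5, C6 and C7 form a ring of four atoms at the transition state.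

From the structures one would expect no heteroatom to carry charge across that ring. The forecaster reasoned that breaking a saturated carbon-carbon single bond with only an alkene pi bond to pay for it would cost a very high barrier. The forecaster judged C7 to be the electrophilic partner of the enol. It reasoned that the C7-C4 contact would develop before C6-C7 loosened, and that C6-C5 would close only once C6 was released. The forecaster pictured a path in two stages, with a central saddle.

For the path itself, the level is B3LYP-D3(BJ)/def2-SVP in the gas phase and the energies are given in electronic energy, unless something else is named; a barrier is counted from the complex of the two partners. Throughout, bond orders are Wiberg bond orders in the IAO basis. The atoms to watch on the climb are C7 and C4. 24% into the stretch of the path in which the bonds change, the electronic energy at B3LYP-D3(BJ)/def2-SVP in the gas phase stands at 68.3 kcal/mol above the complex of the two partners; C6-C5 is 2.37 Å long (bond order 0.02), C7-C4 is 1.93 Å long (0.29), C6-C7 is 1.62 Å long (0.90).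

Where does the transition state lie? The transition state lies at 50% of the stretch of the path in which the bonds change. The blind forecast that the transition state would be central holds: judged by how far the bond changes have come at the transition state, 46% on average (under 40% early, over 60% late), the transition state is central; the per cent of the stretch says where it lies on the way, which is another measure.

The climb to that point comes to a barrier of 93.1 kcal/mol in electronic energy above the complex of the two partners at ωB97M-V/def2-TZVP//B3LYP-D3(BJ)/def2-SVP in the gas phase. The path itself carries a barrier of 95.5 kcal/mol in electronic energy above the complex of the two partners at B3LYP-D3(BJ)/def2-SVP in the gas phase. The blind forecast of 75.0 kcal/mol for the barrier in electronic energy above the complex of the two partners at B3LYP-D3(BJ)/def2-SVP in the gas phase was 20.5 kcal/mol too low.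

Do the bonds change together or one after the other? Along the path C7-C4 changes before C6-C5. In figures, C7-C4 is half changed at 39% of the stretch of the path in which the bonds change; C6-C5 is half changed at 62% of that stretch. Now the pair C7-C4 and C6-C7. The blind forecast that C7-C4 would change before C6-C7 along the path has the numbers leaning for it: the bond orders put C7-C4 ahead, though the lead is not wide enough on every measure for a firm call. As for the profile, the forecast that the path would run in two stages does not hold: the path has a single stage.

The bond to read on the far side of the saddle is C6-C5. 77% into the stretch of the path in which the bonds change, the electronic energy at B3LYP-D3(BJ)/def2-SVP in the gas phase stands at 68.9 kcal/mol above the complex of the two partners; C6-C5 is 2.09 Å long (bond order 0.74), C7-C4 is 1.52 Å long (0.89), C6-C7 is 2.14 Å long (0.17). At 77% of that stretch the path is not yet at its end: the energy there lies 81.6 kcal/mol above the minimum at the product end of the path. The calculation gives a reaction energy of -12.7 kcal/mol in electronic energy between the minima at the two ends of the path at B3LYP-D3(BJ)/def2-SVP in the gas phase.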